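A: Look at the reactant, `N[C:5](C[O:8][CH:3]=O)=[O:4]`. C5 is the carbon of a primary amide: it bears the amino group, the double bond to O4 and a methylene group. That methylene carries O8, and O8 is the ester oxygen of a formate, bonded to the formyl carbon C3.

B: And the product?

A: `N[C@@:5]1([O:4][CH:3]=O)C[O:8]1`. The formyl group now sits on O4, and O8 has closed onto C5. With the methylene between them, that gives a ring of three atoms, an epoxide whose carbon C5 keeps the amino group and holds the formate through O4.

B: Then let me count the changes. C5-O8 forms, O4-C3 forms, O8-C3 breaks. And C5-O4, drawn double in the reactant, drops to a single bond.

A: Yes. The four reacting atoms C5, O4, C3 and O8 make up a ring of four atoms in the transition state. The formyl carbon passes from one oxygen to the other within it.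

B: What is open, then? I see three questions. Do the formyl transfer and the ring closure run in one sweep, or does one of them wait for the other? Where on the path does the transition state lie? And how high is the climb?

A: Conventions before anything else: charges are IAO charges and bond orders are Wiberg bond orders in the IAO basis. Also, energies are given in electronic energy at B3LYP-D3(BJ)/def2-SVP in the gas phase, unless something else is named, and a barrier is counted from the minimum at the reactant end of the path.

B: Start on the reactant side. What do the two oxygens and C3 look like there, and how distant is O8 from C5?

A: The calculation gives a snapshot of just that: 25% into the stretch of the path in which the bonds change, the electronic energy at B3LYP-D3(BJ)/def2-SVP in the gas phase stands at 33.3 kcal/mol above the minimum at the reactant end of the path; C5-O8 is 2.21 Å long (bond order 0.04), O4-C3 is 1.91 Å long (0.26), O8-C3 is 1.59 Å long (0.76).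

B: Next I want the sequence. Does the epoxide closure keep pace with the departure of the formyl group from O8?

A: According to the calculation, along the path O8-C3 changes before C5-O8. The same question can be put for the new bond to the formyl carbon, and there along the path C5-O8 lags behind O4-C3.

B: Is there a resting place between transfer and closure?

A: The calculation finds that the path runs in two stages through a single transition state, with no minimum between them.

B: Where is that transition state?

A: By the calculation, the transition state comes at 61% of the stretch of the path in which the bonds change.

B: And the height?

A: The calculation gives a barrier of 58.9 kcal/mol in electronic energy above the minimum at the reactant end of the path at B3LYP-D3(BJ)/def2-SVP in the gas phase. A single-point energy on the same geometries gives a barrier of 58.6 kcal/mol in electronic energy above the minimum at the reactant end of the path at ωB97M-V/def2-TZVP//B3LYP-D3(BJ)/def2-SVP in the gas phase.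

B: Then go to the product end. What remains of the contact between O8 and C3, and what do the epoxide bond and the new formate bond look like?

A: At the close of the path the calculation shows this state of the molecule: 99% into the stretch of the path in which the bonds change, the electronic energy at B3LYP-D3(BJ)/def2-SVP in the gas phase stands at 47.5 kcal/mol above the minimum at the reactant end of the path; C5-O8 is 1.43 Å long (bond order 0.87), O4-C3 is 1.38 Å long (0.97), O8-C3 is 2.63 Å long (0.01).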